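Start with what you can read off the two partners as drawn. In `[H]/N=[C:4](/C)[CH2:7]C`, C4 carries an imine nitrogen, a methyl group and the methylene carbon C7 of an ethyl group. In `[H]/N=[CH:9]/[NH2:3]`, C9 carries an imine nitrogen, one hydrogen and the amino nitrogen N3. Written out, the step is `[H]/N=[C:4](/C)[CH2:7]C.[H]/N=[CH:9]/[NH2:3]>>[H]/N=[CH:9]/[CH2:7]C.[H]/N=[C:4](/C)[NH2:3]`. What do you see change? C7-C4 breaks and N3-C9 breaks, while C7-C9 forms and C4-N3 forms. The ethyl group has moved to C9, and the amino group has moved to C4. The reacting atoms C4, C7, C9 and N3 make a ring of four atoms at the transition state.

What would you expect from these structures alone? The forecaster reasoned that an exchange of two single bonds through a ring of four atoms would be electronically very unfavourable. It reasoned that charge on C4 or C9 would spread onto the imine nitrogens and give some help. From these two thoughts the forecaster guessed a value for the barrier. The forecaster reasoned that N3-C9 would be the bond most reluctant to break. It expected C7-C9 to change before N3-C9. The two ends should lie close in energy, so the transition state should sit roughly midway. The forecaster expected a single passage through one transition state.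

Now follow the path with the calculation beside you. The level is B3LYP-D3(BJ)/def2-SVP in the gas phase and the energies are given in electronic energy, unless something else is named; a barrier is counted from the complex of the two partners. Charges are IAO charges and bond orders are Wiberg bond orders in the IAO basis.

Where does the transition state lie? The transition state comes at 44% of the stretch of the path in which the bonds change. Keep your eye on C7-C4 and C7-C9, the two bonds at C7: 44% into the stretch of the path in which the bonds change, the electronic energy at B3LYP-D3(BJ)/def2-SVP in the gas phase stands at 93.9 kcal/mol above the complex of the two partners; C7-C9 is 2.36 Å long (bond order 0.24), C4-N3 is 1.53 Å long (0.81), C7-C4 is 2.32 Å long (0.29), N3-C9 is 1.47 Å long (0.90).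

How high is the climb? It comes out as a barrier of 98.1 kcal/mol in electronic energy above the complex of the two partners at ωB97M-V/def2-TZVP//B3LYP-D3(BJ)/def2-SVP in the gas phase. Next to it stands a barrier of 93.9 kcal/mol in electronic energy above the complex of the two partners at B3LYP-D3(BJ)/def2-SVP in the gas phase. The blind forecast of 75.0 kcal/mol for the barrier in electronic energy above the complex of the two partners at B3LYP-D3(BJ)/def2-SVP in the gas phase came out 18.9 kcal/mol too low. On the position of the saddle point, the blind forecast that the transition state would be central holds: judged by how far the bond changes have come at the transition state, 48% on average (under 40% early, over 60% late), the transition state is central; the per cent of the stretch says where it lies on the way, which is another measure.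

Do the bonds change together or one after the other? The blind forecast that C7-C9 would change before N3-C9 along the path holds: along the path C7-C9 changes before N3-C9. For the two bonds in that comparison, C7-C9 reaches half of its change at 57% of the stretch of the path in which the bonds change, and N3-C9 reaches half of its change at 81% of that stretch. And C4-N3? C4-N3 is further along than N3-C9 at the transition state. What about C7-C4? C7-C4 is further along than N3-C9 at the transition state. The blind forecast that the path would run in one stage holds: the path runs in one stage.

Go on along the path and look at N3-C9 and C7-C9 again: 75% into the stretch of the path in which the bonds change, the electronic energy at B3LYP-D3(BJ)/def2-SVP in the gas phase stands at 69.2 kcal/mol above the complex of the two partners; C7-C9 is 1.68 Å long (bond order 0.86), C4-N3 is 1.46 Å long (0.93), C7-C4 is 2.72 Å long (0.00), N3-C9 is 1.62 Å long (0.70). At 75% of that stretch the path is not yet at its end: the energy there lies 70.1 kcal/mol above the minimum at the product end of the path. The calculation gives a reaction energy of -0.9 kcal/mol in electronic energy between the minima at the two ends of the path at B3LYP-D3(BJ)/def2-SVP in the gas phase.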